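Two starting structures, taken exactly as drawn and with nothing assumed: `[H]/N=[C:13](\[C:2](=O)O)[CH:11](C)[OH:12]` opens the first reaction, and `C[C:10](=O)[C:8](C)(N)[NH:14][CH:3]=[O:6]` opens the second.

Check the first atom by atom before believing anything about it. C13 is the hub: it has a double bond to a nitrogen that bears a hydrogen, a single bond to C2 and a single bond to C11. C2 is the carbon of a carboxylic acid group, with a carbonyl oxygen and a hydroxyl oxygen. C11 bears a methyl group, a hydrogen and the hydroxyl oxygen O12, which holds a hydrogen of its own. The structure is an imine with an acid group on one side and a secondary alcohol on the other.

Now the second, read the same way. C8 holds four groups: a methyl group, an amino group, the carbonyl carbon C10 and the nitrogen N14. C10 carries a methyl group and a ketone oxygen: an acetyl group. N14 bears a hydrogen and is joined to C3, and C3 carries the hydrogen H3 and the oxygen O6: a formamide group. The setting is a different one from the start: a ketone, an amide and a free amine attached to one carbon, with no acid group and no hydroxyl group anywhere.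

What the first reaction does to its structure is `[H]/N=[C:13](\[C:2](=O)O)[CH:11](C)[OH:12]>>C[CH:11]=[C:13]=N.O=[C:2](O)[OH:12]`. At the right-hand end stand the ketenimine `C[CH:11]=[C:13]=N` and carbonic acid `O=[C:2](O)[OH:12]`. Read it by the labels. C2-O12 forms. C2-C13 breaks. C11-O12 breaks. C11-C13 rises to a double bond. O12 leaves C11 and lands on C2, with its hydrogen still on it. C2 ends with three oxygens around it and no carbon neighbour; C13 ends with double bonds to C11 and to nitrogen. Every hydrogen of the starting structure stays on the atom that held it. In the calculation's transition state the reacting atoms C2, O12, C11 and C13 form a ring of four atoms.

The second reaction takes its structure apart in another way: `C[C:10](=O)[C:8](C)(N)[NH:14][CH:3]=[O:6]>>[O+:6]#[C-:3].[H]/[N:14]=[C:8](\C)N.C[CH:10]=O`. At the right-hand end stand carbon monoxide `[O+:6]#[C-:3]`, the amidine `[H]/[N:14]=[C:8](\C)N` and acetaldehyde `C[CH:10]=O`. Again the labels. C10-H3 forms. C3-H3 breaks. C8-C10 breaks. N14-C3 breaks. C8-N14 rises to a double bond. C3-O6 is drawn double at the start and triple at the end, with a formal negative charge on C3 and a formal positive charge on O6. The former H3 then stands on C10, and the acetyl group has become an aldehyde. C3 and O6 leave with no other partner. C8 ends with its methyl group, its amino group and N14, and N14 keeps its own hydrogen. In the calculation, five of the six named atoms at the transition state form a ring, and a bond that changes lies outside it.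

A sceptic's check on the bookkeeping: every heavy atom drawn on the left of the first reaction stands again on the right, and the second reaction passes the same count. Where the hydrogens sit deserves a look too. In the first structure they stand on the imine nitrogen, on the acid oxygen, on O12, on C11 and on the methyl group. In the second structure they stand on the two methyl groups, on the amino nitrogen, on N14 and on C3.

Now lay the two accounts next to each other. Both drawings lose a carbon-carbon bond at a carbon that carries nitrogen. Both put a new bond on a carbonyl carbon. Both end with a nitrogen that is double-bonded to carbon and bears a hydrogen; the first reaction has that unit from the start, the second reaction makes it. The traveller differs: a hydroxyl oxygen in the first reaction, a bare hydrogen in the second. The first reaction breaks two bonds and the second breaks three; each forms one.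

Among the many things that part the two drawings, one sits at the reacting atoms: in the second reaction a hydrogen is among the atoms whose bonds form or break, in the first reaction none is; both start from one molecule and end as more than one; the two are paired because their electronic barriers lie within 5.0 kcal/mol, their heavy atoms within three, they share no molecule and are not of one class.

Both drawings now stand checked, atom by atom; how high does each of them climb to its transition state?

All barriers here stand at ωB97M-V/def2-TZVP on geometries from B3LYP-D3(BJ)/def2-SVP in the gas phase; each barrier is counted from the minimum at the reactant end of the path. A frequency calculation at B3LYP-D3(BJ)/def2-SVP gives the zero-point and thermal terms; the temperature is 298.15 K.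

The barrier of the first reaction, kind by kind, in kcal/mol: 74.7 (electronic energy), 71.3 (with zero-point energy), 71.2 (enthalpy), 72.0 (free energy, harmonic, 1 atm), 71.7 (free energy, low modes after Grimme, 1 M).

The barrier of the second reaction, kind by kind, in kcal/mol: 76.6 (electronic energy), 71.7 (with zero-point energy), 71.7 (enthalpy), 72.0 (free energy, harmonic, 1 atm), 71.7 (free energy, low modes after Grimme, 1 M).

From 1 atm to 1 M neither free-energy barrier moves: in each reaction one species becomes one saddle point. The low modes' treatment after Grimme moves the first reaction's barrier by -0.3 and the second's by -0.3 kcal/mol in the last step, apart from the standard state.

The second reaction's barrier is the higher by 1.9 kcal/mol in electronic energy; in free energy (low modes after Grimme, 1 M) no more than 1.0 kcal/mol lies between the two.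

Zero-point energy gives +1.5, the step to enthalpy -0.1, the step to free energy +0.5 and the last step 0.0 kcal/mol to the first reaction's barrier less the second's: in sum +1.9 kcal/mol, from -1.9 kcal/mol in electronic energy to 0.0 kcal/mol in free energy (low modes after Grimme, 1 M); a plus raises the first reaction's barrier against the second's.

The largest of the four parts is that of zero-point energy; that step leads in 81 of every 100 pairs of this kind (a hydrogen at the changing bonds in one reaction alone; both from one molecule to more than one) chosen as this one is, computed alike, in which one step leads at all.

Adding zero-point energy moves the second reaction's barrier by -4.9 and the first reaction's by -3.4 kcal/mol: the second reaction's step is the lower.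

In the drawing of the second reaction, C3-H3 breaks at the formyl end, on the carbon that carries O6 and N14.

As drawn, the first reaction starts with seven bonds to hydrogen, the second with ten.

Above 2,500 cm-1 the first reaction has seven modes in the reactant and seven at the saddle point, the second ten and nine; in both the first count equals the number of bonds to hydrogen atoms; the second reaction has one such mode fewer at its saddle point and one bond to hydrogen that breaks, C3-H3; the first reaction has none fewer and none that breaks.

Of the two zero-point steps the modes above 2,500 cm-1 give -0.1 in the first reaction and -4.5 kcal/mol in the second, the lower in the second reaction; all other modes together give -3.3 in the first and -0.4 kcal/mol in the second.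

The zero-point step is the lower where a hydrogen is among the atoms whose bonds form or break, as in 82 of 100 pairs of this kind; here every pair of the kind is counted, whichever step leads, and only the two zero-point steps are compared.

The modes above 2,500 cm-1 are the stretches of the bonds to hydrogen; in the second reaction the hydrogen whose bond breaks has no such stretch at the saddle point, and that stretch's zero-point energy comes off the barrier; of the gap of 4.4 kcal/mol that the modes above 2,500 cm-1 put between the two zero-point steps, all other modes together close 2.9 kcal/mol again.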